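Four bonds have to change between the named atoms of `[H]/N=[C:6](/N)[NH:2][CH:1](O)O>>O[C:1](O)=[NH:2].[H]/N=[CH:6]/N`. C6-H1 forms. C1-H1 breaks. N2-C6 breaks. C1-N2 rises to a double bond. A carbon-hydrogen bond forms, a carbon-hydrogen bond breaks, a carbon-nitrogen bond breaks and a carbon-nitrogen single bond becomes a double bond: this pattern the step shares with the other members of its class, steps that start from one molecule, all from two public data sets, all recomputed at one level. The sorting looks at the changing bonds and at which of them share an atom, at nothing beyond in the molecule; the members hold up to 10 non-hydrogen atoms. The reactant is a single open-chain molecule with no formal charge. Its C6 is a carbon bound to three nitrogen atoms: an imine nitrogen that carries one hydrogen, an amino nitrogen with two hydrogens, and N2. N2 is the bridge of the chain, with C6 on one side, C1 on the other and one hydrogen of its own. C1 is a saturated carbon with four substituents: two hydroxyl groups, N2 and H1. H1 is the one hydrogen of the reactant bound to carbon, and C6 bears none. The reacting atoms are C1, N2, C6 and H1, and at the saddle point they form a ring of four atoms. The products are two separate molecules. In one, C1 bears two hydroxyl groups and a double bond to N2. In the other, C6 bears the former H1, the imine nitrogen and the amino nitrogen, with a new carbon-hydrogen bond in place of its bond to N2. One level throughout, B3LYP-D3(BJ)/def2-SVP, gas phase, geometries and harmonic frequencies included; in this class one molecule passes through the saddle point; each barrier is taken from the minimum at the reactant end of the path. At absolute zero the vibrations still hold energy, the zero-point energy; its change up to the saddle point corrects the electronic barrier. -5.4 kcal/mol: that is the correction of this step, whose barrier is 94.2 kcal/mol in electronic energy and 88.8 kcal/mol with zero-point energy. Among 83 steps of this class the correction runs from -5.1 kcal/mol to -3.6 kcal/mol in four cases of five, with -4.1 kcal/mol as its median; the step told here lies under that range. The rule to carry over: electronic barrier less 4.1 kcal/mol gives the barrier with zero-point energy, within 1.0 kcal/mol for at least four in five counted steps. Here: 94.2 kcal/mol less 4.1 kcal/mol leaves 90.1 kcal/mol, against 88.8 kcal/mol computed: 1.3 kcal/mol apart, outside the margin.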